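Exam question: trace the reaction `C1CCC([NH2+:7][BH3-:6])C1.FC[CH:5]=[O:3]>>C1CCC([NH:7][BH2:6])C1.FC[CH2:5][OH:3]` from the reactant end to the product end, locating the transition state and stating how the bonds change along the path.

The structures come first. The amine borane `[BH3-:6][NH2+:7]C1CCCC1` contains a five-membered carbon ring. That ring is attached to N7, which also holds H7, a second hydrogen and B6, and the drawing gives N7 a formal positive charge. B6 holds H6 and two further hydrogens, and the drawing gives it a formal negative charge. In the partner `[O:3]=[CH:5]CF`, C5 is the carbonyl carbon: it is doubly bonded to O3, holds one hydrogen, and is joined to a methylene group that bears the fluorine.

The drawn change can be read from the labels. H7 goes from N7 to O3, and H6 goes from B6 to C5. So H7-O3 and H6-C5 form, H7-N7 and B6-H6 break, and C5-O3 drops to a single bond. Both formal charges are gone in `BNC1CCCC1`, and the carbonyl partner has become `OCCF`. As drawn, from left to right, this step is a transfer of two hydrogens from an amine borane to a carbonyl group.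

Two conventions apply from here on. Unless something else is named, an energy here is an electronic energy at B3LYP-D3(BJ)/def2-SVP in the gas phase and a barrier is counted from the complex of the two partners. By bond order is meant the Wiberg bond order in the IAO basis, by charge the IAO charge.

The atoms to follow along the path are H7 and H6, with their four bonds. 25% of the way along the stretch of the path in which the bonds change, the electronic energy at B3LYP-D3(BJ)/def2-SVP in the gas phase lies 5.4 kcal/mol above the complex of the two partners; H7-O3 measures 1.60 Å (bond order 0.13), H6-C5 measures 1.69 Å (0.18), H7-N7 measures 1.05 Å (0.76), B6-H6 measures 1.26 Å (0.76).

Where does the transition state lie? The transition state comes at 42% of the stretch of the path in which the bonds change. How far have the four bonds come there? The four forming and breaking bonds have made 35% of their change in bond order at the transition state, on average: by that measure (under 40% early, over 60% late) it is early; where it lies on the way, in per cent of the stretch, is another measure. How high does the saddle point stand? The calculation gives a barrier that comes to 6.9 kcal/mol in electronic energy above the complex of the two partners at B3LYP-D3(BJ)/def2-SVP in the gas phase. Beside that value stands a barrier that comes to 11.4 kcal/mol in electronic energy above the complex of the two partners at ωB97M-V/def2-TZVP//B3LYP-D3(BJ)/def2-SVP in the gas phase.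

Now the order of events. Do H7-O3 and H7-N7 change together, or one after the other? Along the path H7-O3 and H7-N7 change together. What about the two bonds at H6? At the transition state, B6-H6 and H6-C5 are about equally far along. Which of the two new bonds stands further on at that point? At the transition state, H6-C5 is further along than H7-O3. The path runs in one stage.

How do H7-N7 and B6-H6, the two bonds that break, stand further along the path? 98% of the way along the stretch of the path in which the bonds change, the electronic energy at B3LYP-D3(BJ)/def2-SVP in the gas phase lies 14.0 kcal/mol below the complex of the two partners; H7-O3 measures 0.97 Å (bond order 0.79), H6-C5 measures 1.11 Å (0.89), H7-N7 measures 1.84 Å (0.08), B6-H6 measures 2.03 Å (0.05). From the point at 98% of that stretch the energy has 5.6 kcal/mol yet to fall to the minimum at the product end of the path. The calculation finds a -19.6 kcal/mol reaction energy in electronic energy between the minima at the two ends of the path at B3LYP-D3(BJ)/def2-SVP in the gas phase.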